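The question is what barrier the step `Nc1c[nH][n:4][cH:2]1>>Nc1[cH+][nH][nH:4][c-:2]1` has in two kinds of calculation, and where that step stands among its like. The bonds that change in this step: a hydrogen-nitrogen bond forms and a carbon-hydrogen bond breaks; the members of its class, steps that start from one molecule, drawn from two public data sets and recomputed here, share this pattern. The sorting looks at the changing bonds and at which of them share an atom, at nothing beyond in the molecule; the members hold up to 9 non-hydrogen atoms. The amino group sits on the ring carbon next to C2, and C2 itself carries H2. N4, the other ring neighbour of C2, carries no hydrogen and is bonded to the ring nitrogen that bears one. The reactant is an aminopyrazole: a five-membered ring of three carbons and two adjacent nitrogens, with no formal charge on any atom. The remaining ring carbon, between the amino-bearing carbon and the nitrogen with its hydrogen, carries one hydrogen. C2 and N4 are directly bonded, and H2 passes between these two neighbouring atoms: the C2-H2 bond breaks and the N4-H2 bond forms in the same step. The product is drawn with N4 bearing the former H2 and with C2 bearing no hydrogen and a formal negative charge; the ring carbon with one hydrogen now bears a formal positive charge, and both ring nitrogens carry a hydrogen. Counted from the minimum at the reactant end of the path: electronic energies, gas phase, geometries from B3LYP-D3(BJ)/def2-SVP throughout. +0.1 kcal/mol: by so much this step's barrier moves from B3LYP/def2-SVP, 79.3 kcal/mol, to B3LYP-D3(BJ)/def2-SVP, 79.4 kcal/mol. That move has a median of -0.2 kcal/mol in its class (223 steps computed alike) and runs from -0.6 kcal/mol to +0.2 kcal/mol in eight of ten: this step lies inside that span. The class's median move is small, -0.2 kcal/mol, so it is the allowance that counts; take the barrier at B3LYP/def2-SVP of a next step computed alike and add the median of its class; the barrier at B3LYP-D3(BJ)/def2-SVP should lie within 0.4 kcal/mol of that: in the class itself that held for eight of ten or more of the steps. With nothing added this step's barriers at B3LYP/def2-SVP and at B3LYP-D3(BJ)/def2-SVP lie 0.1 kcal/mol apart; with the median added the sum reads 79.1 kcal/mol and misses by 0.3 kcal/mol: within the allowance; for this one step adding the median widens the miss. This step is one of the 223 steps counted.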